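What can be read off the drawing before any number is asked for? The reactant is `C=C(OC/C=C/OC)N(C)C`, with labels `CO/[CH:1]=[CH:7]/[CH2:5][O:6][C:4](N(C)C)=[CH2:9]`. C4 carries a dimethylamino group, is doubly bonded to the methylene end C9 and is singly bonded to O6. O6 is joined to the methylene carbon C5, C5 to C7, and C7 is doubly bonded to C1, which bears a methoxy group. The product is `CO[C@@H:1]([CH2:9][C:4](N(C)C)=[O:6])[CH:7]=[CH2:5]`. Comparing the two drawings, C9-C1 forms and O6-C5 breaks. C4-O6 rises to a double bond and C5-C7 rises to a double bond, while C9-C4 drops to a single bond and C7-C1 drops to a single bond. The reacting atoms form a ring of six atoms at the transition state, a chair.

What would one expect from these structures alone? The forecaster reasoned that rearrangements of this kind pass through a single chair transition state, so that the path would run in one stage. The forecaster thought that the dimethylamino group pushes electron density toward the developing carbonyl at C4-O6, and that this should make the cleavage of O6-C5 favourable. It reasoned that the methoxy group on C1 spreads positive character over the allyl end, so that O6-C5 should change before C9-C1. The forecaster judged the step to be strongly exothermic, and it therefore expected an early transition state. The barrier was expected to be reduced by the amino group, though the forecaster thought the reduction would not be dramatic.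

Two conventions have to be known before any number means anything. On energies, barriers are counted from the minimum at the reactant end of the path; unless something else is named they are given in electronic energy, in the gas phase, at B3LYP-D3(BJ)/def2-SVP. On bonds, the bond orders are of Wiberg's kind, in the IAO basis.

Where do the two bonds of the drawing stand near the start of the stretch? In the calculation, at 4% of the stretch of the path in which the bonds change the electronic energy at B3LYP-D3(BJ)/def2-SVP in the gas phase is 8.6 kcal/mol above the minimum at the reactant end of the path, with C9-C1 at 2.70 Å (bond order 0.05), O6-C5 at 1.53 Å (0.83).

How high is the top? The path shows a barrier of 19.2 kcal/mol in electronic energy above the minimum at the reactant end of the path at B3LYP-D3(BJ)/def2-SVP in the gas phase. A second level on the same geometry yields a barrier of 24.9 kcal/mol in electronic energy above the minimum at the reactant end of the path at ωB97M-V/def2-TZVP//B3LYP-D3(BJ)/def2-SVP in the gas phase. As to the height, the blind forecast of 24.0 kcal/mol for the barrier in electronic energy above the minimum at the reactant end of the path at B3LYP-D3(BJ)/def2-SVP in the gas phase was 4.8 kcal/mol too high.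

Where on the path does that top lie? The transition state comes at 38% of the stretch of the path in which the bonds change. Regarding its position: the blind forecast that the transition state would be early does not hold: judged by how far the bond changes have come, the transition state is central.

What do the breaking and the forming bond look like beyond the top? The thing to look at is the pair of lengths and bond orders: at 49% of the stretch of the path in which the bonds change the electronic energy at B3LYP-D3(BJ)/def2-SVP in the gas phase is 17.8 kcal/mol above the minimum at the reactant end of the path, with C9-C1 at 2.31 Å (bond order 0.40), O6-C5 at 2.08 Å (0.26).

Which of the two bonds reaches its midpoint at which place? For the bond to oxygen, O6-C5 is half changed at 33% of the stretch of the path in which the bonds change. For the new carbon-carbon bond, C9-C1 is half changed at 56% of that stretch. Turning to the sequence, the blind forecast that O6-C5 would change before C9-C1 along the path holds: along the path O6-C5 changes before C9-C1.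

One question remains, whether the path has any stop on the way. The forecast that the path would run in one stage holds: the path runs in one stage.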